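I start with the drawing: `COCc1ccc[c:2]([C:7](=O)[N:6]=[N+:8]=[N-:3])c1>>COCc1ccc[c:2]([N:6]=[C:7]=O)c1.[N:8]#[N:3]`. C7 is the carbonyl carbon. It holds its oxygen, the ring carbon C2 and the azide nitrogen N6. The azide chain runs N6, N8, N3, with a formal positive charge on N8 and a formal negative charge on N3. The ring is a benzene ring of six carbons. A methoxymethyl group sits on it, meta to C2. No other substituent is on the ring.

Now the right side. N6 sits between C2 and C7. N8 and N3 have left as dinitrogen. I write down the bond changes. C2-N6 forms. C2-C7 breaks. N6-N8 breaks. C7-N6 rises to a double bond. N8-N3 ends as a triple bond.

The step drawn here, read from left to right, is a Curtius rearrangement.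

What should happen on the way up? The forecaster pictured C2 sliding from C7 onto N6 while N6-N8 would cleave. The forecaster reasoned that the ring would be a good migrator. It thought the methoxymethyl group would leave the migration nearly untouched. The forecaster argued that a strong nitrogen-nitrogen bond would have to break before the dinitrogen was complete. The forecaster judged the barrier from these points. It expected N6-N8 to be stretched on its way to dissociation. It expected C2-C7 to stretch less dramatically. The forecaster concluded that the nitrogen-nitrogen cleavage would lead and the aryl migration would lag.

I go to the optimised structure. I take the reactant end as my ruler: an N6-N8 distance of 1.24 Å at the reactant end of the path and a C2-C7 distance of 1.49 Å. Across the saddle point I read 2.12 Å for C2-N6 and 1.56 Å for C2-C7 and 1.77 Å for N6-N8 at the transition state. The forecast of 1.62 Å for N6-N8 was 0.15 Å too short, which counts as a hit. On the carbon-carbon distance, the forecast of 1.72 Å for C2-C7 was 0.16 Å too long.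

I want a measure of progress now, and for that I need bond orders. The charges are IAO charges and the bond orders are of Wiberg's kind, in the IAO basis, at B3LYP-D3(BJ)/def2-SVP. The bond order of C2-C7 at the transition state, 0.80, is larger than that of N6-N8, 0.51. N6-N8 has covered 65% of the way to its product bond order at the transition state. C2-C7 has covered 21% of the way to its product bond order. For the bond being made, C2-N6 has covered 16% of the way to its product bond order. The blind forecast that N6-N8 would be further along than C2-C7 at the transition state holds: N6-N8 is further along than C2-C7 at the transition state. At the transition state, C2-N6 is less advanced than N6-N8. I commit to the sequence: along the path N6-N8 changes before C2-N6, and along the path C2-C7 lags behind N6-N8.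

Which bonds carry the motion over the saddle? The structure has a single imaginary frequency of 573i cm-1. N6-N8 makes up 70% of the stretching of the three forming and breaking bonds in the imaginary mode, and C2-N6 makes up 28% of the stretching of the three forming and breaking bonds in the imaginary mode.

Where does the saddle point lie? The saddle point is early, and on average the three forming and breaking bonds stand at 34% of their change in bond order at the transition state. Along the path the bonds change in one stage.

That leaves the height. The level is ωB97M-V/def2-TZVP//B3LYP-D3(BJ)/def2-SVP in the gas phase and the energies are given in free energy (low modes after Grimme, 1 atm), unless something else is named; a barrier is counted from the reactant at its lowest located minimum. The calculation gives a barrier in free energy (low modes after Grimme, 1 atm) above the reactant at its lowest located minimum at ωB97M-V/def2-TZVP//B3LYP-D3(BJ)/def2-SVP in the gas phase that comes to 27.9 kcal/mol. The blind forecast of 28.0 kcal/mol for the barrier in free energy (low modes after Grimme, 1 atm) above the reactant at its lowest located minimum at ωB97M-V/def2-TZVP//B3LYP-D3(BJ)/def2-SVP in the gas phase was 0.1 kcal/mol too high, which counts as a hit.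

Where does the step end? I finish on a reaction energy of -66.0 kcal/mol in free energy (low modes after Grimme, 1 atm) between the separate, relaxed molecules of the two sides at ωB97M-V/def2-TZVP//B3LYP-D3(BJ)/def2-SVP in the gas phase.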